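The bonds to make and break can be read from `CC(=O)OC[C:1]1=[CH:2][CH:9]=[CH:4][C@@H:7]1[SiH3:8]>>CC(=O)OC[C:1]1=[CH:7][C@@H:4]([SiH3:8])[CH:9]=[CH:2]1`: Si8-C4 forms and Si8-C7 breaks. The step drawn here, read from left to right, is a [1,5]-sigmatropic shift of a silyl group around a cyclopentadiene ring.

The reactant is `CC(=O)OC[C:1]1=[CH:2][CH:9]=[CH:4][C@@H:7]1[SiH3:8]`. Its ring has five carbons, and going round it they run C1, C2, C9, C4, C7 and back to C1. As drawn, C2-C1 and C4-C9 are the two ring double bonds, and C7 is the one ring carbon outside them. C7 carries the silyl group, through Si8, plus one hydrogen, and it is a stereocentre as drawn.

The product is `CC(=O)OC[C:1]1=[CH:7][C@@H:4]([SiH3:8])[CH:9]=[CH:2]1`: the same five carbons in the same order, and again a cyclopentadiene ring. Now C4 is the ring carbon outside the double bonds. It carries Si8 and one hydrogen, and it is the stereocentre of the product. C4 and C7 are direct neighbours in the ring, so the silicon goes from one ring carbon to the adjacent one.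

The ring bonds have to reshuffle to match. C7-C1 rises to a double bond, and C9-C2 rises to a double bond. C4-C9 drops to a single bond, and C2-C1 drops to a single bond. Bookkeeping for the step: one bond forms, one bond breaks, four ring bonds change order.

Now what sits on and around the atoms involved. Si8 bears three hydrogens on both sides of the arrow. C4 bears one hydrogen, and its ring neighbours are C9 and C7. C9 and C2 bear one hydrogen each. C1 bears no hydrogen: it carries the one substituent apart from the silyl group, an acetoxymethyl group, which is a methylene bonded to C1 and then the oxygen of an acetate ester. The carbonyl and the methyl of that ester read the same in both structures. C7 stands between C1 and C4 in both structures, so the carbon that starts with the silicon sits right next to the substituted ring carbon.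

How far a bond has come means the share that it has made of its change in Wiberg bond order between the path's two ends; energies are electronic, at B3LYP-D3(BJ)/def2-SVP, in the gas phase, counted from the minimum at the reactant end of the path. 13.2 kcal/mol is the barrier, +0.5 kcal/mol the reaction energy. The saddle point in numbers: Si8-C4 2.15 Å (bond order 0.44) and Si8-C7 2.16 Å (bond order 0.42). There the two forming and breaking bonds have come 52% of their way on the mean; in its class, 152 steps computed alike, the median is 51% and eight of ten lie between 49% and 54%: this step lies inside that span. Cut in two at their median reaction energy, +1.4 kcal/mol, these steps part so: the half with the lower reaction energies has its saddle points at a median of 50%, the other half at 52%: in this class the bonds have come less far at the saddle points of the steps with the lower reaction energies; this step is of the half with the lower reaction energies. Three classes, computed alike and ordered by their median reaction energies, each with that median and, behind it, the median of how far the bonds have come at its saddle points: 410 steps of the kind a 1,3-dipolar cycloaddition of a nitrile sulfide to an alkene: -33.6 kcal/mol, 27%; 342 steps of the kind a [2+2] cycloaddition of a ketene with a carbonyl compound to a beta-lactone: -30.7 kcal/mol, 34%; this step's own class, 152 steps: +1.4 kcal/mol, 51%. Eight of ten or more of the steps of this step's class keep within 3 points of its median; allow for as much on a next step of the class; less far the lower that next step's reaction energy. At the more reliable ωB97M-V/def2-TZVP the median reaction energy for the 1,3-dipolar cycloaddition of a nitrile sulfide to an alkene would be about -44 kcal/mol in place of -33.6 kcal/mol.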